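Exam question: which atoms of the two molecules join in this step, and what does each bond between them become on the product side?

A methyl group sits on each of the three nitrogens of the azimine `C/[N:4]=[N+:1](\C)[N-:8]C`, where N1 bears the formal positive charge and N8 the formal negative charge. In the alkyne `Cl[C:7]#[CH:6]`, chlorine sits on C7 and hydrogen on C6. The product side is `C[N:4]1[N:1](C)[N:8](C)[C:7](Cl)=[CH:6]1`.

The step drawn here, read from left to right, is a 1,3-dipolar cycloaddition of an azimine to an alkyne.

The two new bonds are N4-C6 and N8-C7. They join the chain of nitrogens to the alkyne through its two ends, giving a ring of five atoms: N4, N1, N8, C7 and C6. No bond is gone entirely. N4-N1, drawn double in the azimine, drops to a single bond. C6-C7, a triple bond in the alkyne, is a double bond in the product. The product carries no formal charges. In the ring, the chlorine-bearing C7 is bonded to N8, and the hydrogen-bearing C6 to N4.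

The geometries come from B3LYP-D3(BJ)/def2-SVP and stay the same at both levels; the comparison is of electronic energies in the gas phase; each reaction energy is taken between the separate, relaxed molecules of the two sides.

The reaction energy of this step is -56.3 kcal/mol at M06-2X/def2-TZVP, -59.2 kcal/mol at ωB97M-V/def2-TZVP: a shift of -2.9 kcal/mol.

For this class (413 counted steps), shifts run from -3.7 kcal/mol to -1.8 kcal/mol in eight cases of ten, with a median of -2.8 kcal/mol; among those counted, this step lies inside that span.

Given a further step of the class, take 2.8 kcal/mol off its reaction energy at M06-2X/def2-TZVP to estimate the one at ωB97M-V/def2-TZVP; the margin is 1.0 kcal/mol, that span's farthest reach from its median; such a margin covers the move from one level to the other and says nothing of the error left at the second.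

Applied to this step, the rule turns -56.3 kcal/mol into -59.1 kcal/mol (less 2.8 kcal/mol); the calculation at ωB97M-V/def2-TZVP has -59.2 kcal/mol; the difference, 0.1 kcal/mol, is inside the margin.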